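In `COC(=O)[N-:4][N+:6](C)=[CH2:3].CO[CH:8]=[CH2:1]>>COC(=O)[N:4]1[N:6](C)[CH2:3][C@H:8](OC)[CH2:1]1`, the bonds to make are C3-C8 and N4-C1, while C3-N6 drops to a single bond and C8-C1 drops to a single bond.

The step drawn here, read from left to right, is a 1,3-dipolar cycloaddition of an azomethine imine to an alkene.

What is the dipole? It is `[CH2:3]=[N+:6](C)[N-:4]C(=O)OC`, a chain of three atoms: C3, N6 and N4. C3 is a methylene end, doubly bonded to N6. N6 carries a formal positive charge and a methyl group. N4 carries a formal negative charge and the methyl ester group, attached through its carbonyl carbon.

What does it meet? It meets the alkene `[CH2:1]=[CH:8]OC`, whose two ends are unlike. C8 bears the methoxy group and one hydrogen, and C1 is a methylene end.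

Which end goes to which? C3 binds C8, the carbon with the methoxy group, and N4 binds C1, the methylene end of the alkene. The saddle point of this step has the exo shape, with methoxy as the reference group.

What is new in the product? `COC(=O)[N:4]1[CH2:1][C@@H:8](OC)[CH2:3][N:6]1C` holds a five-membered ring of two nitrogens and three carbons. Both formal charges are gone, and C8 is now a stereocentre.

In this class two molecules meet at the saddle point; its barriers here are measured from the separated molecules, at B3LYP-D3(BJ)/def2-SVP, on that level's own geometries and harmonic frequencies, each gas ideal at 1 atm, 298.15 K. The Gibbs free energy of activation is the electronic barrier plus the changes in zero-point energy and thermal enthalpy, plus the entropy term, which is minus the temperature times the change in entropy. A correction of +14.1 kcal/mol leads from this step's barrier of 7.0 kcal/mol in electronic energy to 21.1 kcal/mol in free energy. At the saddle point the two partners travel and tumble as one body; the free motion that is lost shows in the entropy term, +13.4 kcal/mol by itself. +14.6 kcal/mol is the median correction over 101 of the class's steps, and +13.8 kcal/mol to +15.4 kcal/mol holds four in five of them; the step told here lies inside that range. A margin of 0.8 kcal/mol around the electronic barrier plus 14.6 kcal/mol took in at least four in five of these steps: keep it for a further step. Applied here the rule yields 21.6 kcal/mol, the calculation 21.1 kcal/mol; that leaves 0.5 kcal/mol, which is inside the margin.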